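Start with what hangs on the reacting atoms. In the dipole `Cl[C:1]#[N+:2][O-:3]`, C1 bears a chlorine and is joined through N2 to the oxide oxygen O3. In the quinone `CC(=O)[C:5]1=[CH:8]C(=O)C=CC1=O`, C5 carries an acetyl group and sits next to one ring carbonyl, while C8 carries only a hydrogen and sits next to the other ring carbonyl. In the product `CC(=O)[C@@:5]12C(=O)C=CC(=O)[C@@H:8]1[C:1](Cl)=[N:2][O:3]2` the new bond C1-C8 forms and the new bond O3-C5 forms, so a five-membered ring is fused onto the six-membered one, and C5 ends up bonded to four non-hydrogen atoms.

From the structures alone, the forecaster reasoned that an alkene flanked by two ring carbonyls and an acetyl group should be a willing partner for this dipole. It reasoned that the barrier would stay noticeable because the alkene has three substituents and a quaternary carbon has to be made. For the reaction energy the forecaster argued that trading pi bonds for two sigma bonds should release a lot of energy, and it thought that the quaternary centre and the lost acetyl conjugation would take something back.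

Now the energies, and first their convention: the level is ωB97M-V/def2-TZVP//B3LYP-D3(BJ)/def2-SVP in the gas phase and the energies are given in electronic energy, unless something else is named; a barrier is counted from the separated molecules. For this saddle point, with its ring of five reacting atoms, the calculation finds a barrier of 2.2 kcal/mol in electronic energy above the separated molecules at ωB97M-V/def2-TZVP//B3LYP-D3(BJ)/def2-SVP in the gas phase. On the height of the climb, the blind forecast of 11.0 kcal/mol for the barrier in electronic energy above the separated molecules at ωB97M-V/def2-TZVP//B3LYP-D3(BJ)/def2-SVP in the gas phase came out 8.8 kcal/mol too high. The whole step comes with a reaction energy of -53.7 kcal/mol in electronic energy between the separate, relaxed molecules of the two sides at ωB97M-V/def2-TZVP//B3LYP-D3(BJ)/def2-SVP in the gas phase. The blind forecast of -38.0 kcal/mol for the reaction energy in electronic energy between the separate, relaxed molecules of the two sides at ωB97M-V/def2-TZVP//B3LYP-D3(BJ)/def2-SVP in the gas phase came out 15.7 kcal/mol too high.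

That same saddle point can be quoted in other kinds of energy. Adding zero-point energy gives a barrier of 2.9 kcal/mol in electronic energy with zero-point energy above the separated molecules at ωB97M-V/def2-TZVP//B3LYP-D3(BJ)/def2-SVP in the gas phase, and the thermal terms give a barrier of 2.0 kcal/mol in enthalpy above the separated molecules at ωB97M-V/def2-TZVP//B3LYP-D3(BJ)/def2-SVP in the gas phase. The free energy of activation is the free-energy difference between the saddle point and the starting molecules, with the entropy term counted in at the chosen temperature and standard state. Here it is a barrier of 17.3 kcal/mol in free energy (harmonic, 1 atm) above the separated molecules at ωB97M-V/def2-TZVP//B3LYP-D3(BJ)/def2-SVP in the gas phase. Treating the soft vibrations differently leaves a barrier of 16.2 kcal/mol in free energy (low modes after Grimme, 1 atm) above the separated molecules at ωB97M-V/def2-TZVP//B3LYP-D3(BJ)/def2-SVP in the gas phase. Changing only the standard state of the harmonic value yields a barrier of 15.4 kcal/mol in free energy (harmonic, 1 M) above the separated molecules at ωB97M-V/def2-TZVP//B3LYP-D3(BJ)/def2-SVP in the gas phase.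

Last, the method applied to the fixed geometries: with the saddle point and the minima on both sides kept as optimised at B3LYP-D3(BJ)/def2-SVP, the barrier in electronic energy above the separated molecules in the gas phase comes to -3.1 kcal/mol at B3LYP-D3(BJ)/def2-SVP, 1.9 kcal/mol at M06-2X/6-311+G(d,p), 5.6 kcal/mol at M06-2X/def2-TZVP, 5.4 kcal/mol at ωB97X-D/def2-TZVP and 2.2 kcal/mol at ωB97M-V/def2-TZVP.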